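Start with what the drawing shows. The reactant `O=[C:5]1OC[C:9](O)=[CH:7][CH:3]1O` is a six-membered lactone. C5 is the lactone carbonyl carbon, bonded to the ring oxygen and to C3. C3 carries a hydroxyl group and a hydrogen. Next to it stands C7, which bears only a hydrogen and is drawn with a double bond to C9. C9 carries a second hydroxyl group and is joined to the methylene group that leads back to the ring oxygen.

The product `O=[C:5]1OC[C:9]1(O)/[CH:7]=[CH:3]/O` keeps the carbonyl, the ring oxygen and the methylene group, but the lactone ring now has four members. To get there, C3-C5 breaks and C5-C9 forms, so the carbonyl carbon is handed across from one end of the three-carbon unit to the other. The double bond moves along with it: C9-C7 drops to a single bond and C3-C7 rises to a double bond. C9 ends up bearing its hydroxyl group and a side chain, in which C7 and C3 make up an enol with the hydroxyl group on C3.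

At the saddle point the reacting atoms C5, C3, C7 and C9 form a ring of four atoms.

How high is the climb for such a shift of a carbonyl carbon, and what does it cost to reach the product? And how does the answer depend on the level named beside it? A word on conventions comes in here: barriers are counted from the minimum at the reactant end of the path; unless something else is named they are given in electronic energy, in the gas phase, at B3LYP-D3(BJ)/def2-SVP. The geometries of the saddle point and of the minima on both sides were optimised at that level.

For the climb itself, the computed result is a barrier of 69.1 kcal/mol in electronic energy above the minimum at the reactant end of the path at B3LYP-D3(BJ)/def2-SVP in the gas phase. The product end of the path comes with a reaction energy in electronic energy between the minima at the two ends of the path at B3LYP-D3(BJ)/def2-SVP in the gas phase that comes to 17.8 kcal/mol.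

Next, the other levels, taken one by one. The first of them yields a barrier of 76.0 kcal/mol in electronic energy above the minimum at the reactant end of the path at M06-2X/def2-TZVP//B3LYP-D3(BJ)/def2-SVP in the gas phase. Set against the geometry's own level, going from B3LYP-D3(BJ)/def2-SVP to M06-2X/def2-TZVP//B3LYP-D3(BJ)/def2-SVP, in electronic energy in the gas phase, raises the barrier, counted from the minimum at the reactant end of the path, by 6.9 kcal/mol. For the product it gives a reaction energy in electronic energy between the minima at the two ends of the path at M06-2X/def2-TZVP//B3LYP-D3(BJ)/def2-SVP in the gas phase that comes to 17.3 kcal/mol.

The remaining level returns a barrier of 74.4 kcal/mol in electronic energy above the minimum at the reactant end of the path at ωB97M-V/def2-TZVP//B3LYP-D3(BJ)/def2-SVP in the gas phase. Here, going from B3LYP-D3(BJ)/def2-SVP to ωB97M-V/def2-TZVP//B3LYP-D3(BJ)/def2-SVP, in electronic energy in the gas phase, raises the barrier, counted from the minimum at the reactant end of the path, by 5.3 kcal/mol. The product end is described by a reaction energy in electronic energy between the minima at the two ends of the path at ωB97M-V/def2-TZVP//B3LYP-D3(BJ)/def2-SVP in the gas phase that comes to 15.5 kcal/mol.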